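`CS[C:5](=[S:9])[O:3][CH2:4][CH2:6]C1CC1`

The bonds at issue are H6-S9, H6-C6 and C4-O3, whose non-hydrogen atoms are labelled in `CS[C:5](=[S:9])[O:3][CH2:4][CH2:6]C1CC1>>CS[C:5]([SH:9])=[O:3].C1CC1[CH:6]=[CH2:4]`.

As drawn, from left to right, this step is a Chugaev elimination.

What is the starting molecule? It is a xanthate ester. C5 is its thiocarbonyl carbon, double-bonded to S9 and single-bonded to O3, and O3 is bonded in turn to the methylene carbon C4. C4 is bonded to C6, a second methylene carbon, and H6 is one of the two hydrogens on C6.

What stands on the product side? Two molecules stand there. One is a thiol, with S9 as its sulfur and C5 as a carbonyl carbon. The other is vinylcyclopropane, and C6 and C4 are the two carbons of its vinyl group.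

Which bonds are new, and which are gone? H6-S9 forms, H6-C6 breaks and C4-O3 breaks. C6-C4 rises to a double bond. O3-C5 rises to a double bond as well, and C5-S9 drops to a single bond. At the transition state the reacting atoms form a ring of six atoms.

What else sits at the reacting atoms? A methylthio group stands on C5, and a cyclopropyl ring stands on C6.

Throughout this class one molecule becomes two; the geometries, the harmonic frequencies and the energies all come from one level, B3LYP-D3(BJ)/def2-SVP in the gas phase; both reaction energies are differences between the separate, relaxed molecules of the two sides, product side less reactant side; 298.15 K, every species an ideal gas at 1 atm.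

The electronic reaction energy of this step, 13.0 kcal/mol, becomes -4.9 kcal/mol in free energy: the correction amounts to -17.9 kcal/mol.

One molecule ends as two, so vibration has turned into free motion: the entropy term alone comes to -13.3 kcal/mol; the rest of the correction, -4.6 kcal/mol, is zero-point energy and thermal enthalpy.

Across all classes, over 8,144 computed steps in which one molecule becomes two (none larger than 24 non-hydrogen atoms), the median correction is -15.1 kcal/mol, four in five from -17.1 kcal/mol to -13.3 kcal/mol; for a step whose class is not counted, that gives: electronic reaction energy less 15.1 kcal/mol, margin 2.0 kcal/mol. The margin is too narrow for some kinds of splitting, though, which take off about 18 kcal/mol.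

Counting this class alone, 152 steps give a median correction of -18.1 kcal/mol, four in five between -19.3 kcal/mol and -17.2 kcal/mol; this step lies inside that range.

The finer rule puts the reaction energy in free energy of a further step of the class at its electronic reaction energy less 18.1 kcal/mol, margin 1.2 kcal/mol, as far as that range reaches from the median; it is the correction's spread that the margin measures: how accurate the reaction energy is at this level is another matter.

On this step the coarser rule gives -2.1 kcal/mol against -4.9 kcal/mol computed: 2.8 kcal/mol apart, outside the coarser rule's margin of 2.0 kcal/mol.

By the class's rule the estimate is 13.0 kcal/mol less 18.1 kcal/mol, or -5.1 kcal/mol: a gap of 0.2 kcal/mol to the computed -4.9 kcal/mol, inside that rule's margin of 1.2 kcal/mol; here the class's rule comes nearer.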